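I start with what is drawn. One molecule is `[CH:9]#[N+:7][NH-:3]`, a chain of three heavy atoms. C9 is a terminal carbon with one hydrogen. N7 stands in the middle and carries the formal plus charge. N3 is the other terminal atom, with one hydrogen and the formal minus charge. The other molecule is `C/[CH:8]=[CH:2]/CO`. C8 and C2 are its two alkene carbons, trans across the double bond. C8 bears the methyl group. C2 bears the hydroxymethyl group, and the hydroxyl oxygen stands one carbon out from C2. Each alkene carbon keeps one hydrogen.

Now the fork. Both ends of the chain must bond to the two alkene carbons. That closes a ring of five atoms: C9, N7, N3, C8 and C2. Two bonds form on either path, and I see exactly two ways to pair the ends.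

Path 2 is `[CH:9]#[N+:7][NH-:3].C/[CH:8]=[CH:2]/CO>>C[C@@H:8]1[NH:3][N:7]=[CH:9][C@H:2]1CO`. There C9-C2 forms and N3-C8 forms. The methyl group ends up on the ring carbon next to N3, and the hydroxymethyl group on the ring carbon next to C9.

Path 1 is `[CH:9]#[N+:7][NH-:3].C/[CH:8]=[CH:2]/CO>>C[C@H:8]1[CH:9]=[N:7][NH:3][C@@H:2]1CO`. There C9-C8 forms and N3-C2 forms. Now the methyl group ends up on the ring carbon next to C9, and the hydroxymethyl group on the ring carbon next to N3. On both paths C2-C8 drops to a single bond. C9-N7 goes from triple to double as drawn. The reacting atoms are the same, and I note that only the pairing differs.

Which pairing, then? The forecaster reasoned that the alkene would carry only a slight electronic bias. It reasoned that the methyl group would make C8 slightly richer in electrons, which is probably mistaken, as a methyl group usually enriches the far alkene carbon, here C2. It reasoned that the oxygen of the hydroxymethyl group would leave C2 slightly poorer in electrons. The forecaster thought that N3 would be the nucleophilic end of the chain. From those premises it reasoned that N3 should seek C2 and that C9 should seek C8. The forecaster argued that the hydroxyl hydrogen on path 1 could reach over to N3 and lower that transition state. It reasoned that path 2 would offer no such contact. The forecaster expected that path 1 would have the lower barrier.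

Energies now: barriers are counted from the separated molecules; unless something else is named they are given in electronic energy, in the gas phase, at ωB97M-V/def2-TZVP//B3LYP-D3(BJ)/def2-SVP. The blind forecast that path 1 would have the lower barrier does not hold: the barrier in electronic energy above the separated molecules at ωB97M-V/def2-TZVP//B3LYP-D3(BJ)/def2-SVP in the gas phase on path 2, 8.4 kcal/mol, and that on path 1, 8.9 kcal/mol, are about the same.

I still want the geometry of each saddle point, and a yardstick for bond change. The bond orders are of Wiberg's kind, in the IAO basis, at B3LYP-D3(BJ)/def2-SVP.

I take path 2 now. Its optimised structure has C9-C2 at 2.22 Å and N3-C8 at 2.50 Å at the transition state of path 2. Bond orders give me the progress: C9-C2 has covered 30% of the way to its product bond order, and N3-C8 has covered 21% of the way to its product bond order.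

Path 1 gets the same two questions. The calculation has C9-C8 at 2.31 Å and N3-C2 at 2.36 Å at the transition state of path 1. In bond order, C9-C8 has covered 28% of the way to its product bond order, and N3-C2 has covered 25% of the way to its product bond order. Weighing those two, C9-C8 and N3-C2 are about equally far along at the transition state of path 1.

One question covers both saddle points, their place on the way to the ring: the transition state is early in both paths.

Now I commit on the fork. The barrier in electronic energy above the separated molecules at ωB97M-V/def2-TZVP//B3LYP-D3(BJ)/def2-SVP in the gas phase of path 1 and that of path 2 lie 0.5 kcal/mol apart, which counts as about the same. Path 2 and path 1 lie too close to name a winner.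

I take one more look at the two barriers. The barrier in electronic energy above the separated molecules at B3LYP-D3(BJ)/def2-SVP in the gas phase on path 2, 4.0 kcal/mol, and that on path 1, 4.9 kcal/mol, are about the same.

Last come the two rings themselves. The reaction energy in electronic energy between the separate, relaxed molecules of the two sides at ωB97M-V/def2-TZVP//B3LYP-D3(BJ)/def2-SVP in the gas phase on path 1, -71.1 kcal/mol, is lower than that on path 2, -68.9 kcal/mol.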